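Start with the reacting atoms in `C[c:9]1nc[cH:6][n:5][n:7]1.[CH:8]#[CH:4]>>C[c:9]1nc[cH:6][cH:4][cH:8]1.[N:5]#[N:7]`: C9 carries the methyl group, C6 carries a hydrogen, and C8 and C4 carry one hydrogen each. The step drawn here, read from left to right, is a Diels-Alder reaction of a triazine or pyridazine with an alkyne in which dinitrogen leaves in the same kinetic step. From the saddle point the path followed at this level leads down to the aromatic ring and dinitrogen and passes the bicyclic adduct's geometry without stopping at a minimum. The left side holds two molecules. `C[c:9]1nc[cH:6][n:5][n:7]1` is a six-membered ring with three nitrogens: N7 and N5 are bonded to each other, N7 sits next to C9, N5 sits next to C6, and the third nitrogen is bonded to C9 as well. `[CH:8]#[CH:4]` is ethyne, with C8 and C4 joined by a triple bond. On the right stand `C[c:9]1[cH:8][cH:4][cH:6]cn1`, a pyridine ring, and `[N:5]#[N:7]`, dinitrogen, with N5 and N7 joined by a triple bond. C9-C8 and C6-C4 are new on the product side, and the ring there runs through C9, C8, C4 and C6. Gone are C9-N7 and N5-C6. The energies are electronic, in the gas phase; only the level of the energy changes: the geometries are those of B3LYP-D3(BJ)/def2-SVP; by reaction energy is meant the difference between the separate, relaxed molecules of the two sides. At B3LYP/def2-SVP this step's reaction energy is -98.7 kcal/mol; at B3LYP-D3(BJ)/def2-SVP it is -100.0 kcal/mol, a shift of -1.3 kcal/mol. In this class, with 156 steps counted, the same change of level shifts the reaction energy by -3.9 kcal/mol in the median, by -5.6 kcal/mol to -2.8 kcal/mol in eight of ten; this step, one of those counted, lies over that span. As to a further step of the class, take 3.9 kcal/mol off the value at B3LYP/def2-SVP, and the result estimates its reaction energy at B3LYP-D3(BJ)/def2-SVP, give or take 1.7 kcal/mol, that span's farthest reach from its median; such a margin covers the move from one level to the other and says nothing of the error left at the second. This step by the rule: -98.7 kcal/mol less 3.9 kcal/mol comes to -102.6 kcal/mol; the calculation at B3LYP-D3(BJ)/def2-SVP has -100.0 kcal/mol, 2.6 kcal/mol away, outside the margin.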